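The starting material is a pyrrole, a five-membered ring holding one nitrogen that carries a hydrogen, with a methyl group on each of the two carbons next to nitrogen. The whole change, with labels on the atoms that take part, is `Cc1c[cH:9][c:8](C)[nH]1>>C[C+]1C=[C-:9][C@@H:8](C)N1`.

C8 is one of the two methyl-bearing ring carbons, bonded to nitrogen on one side and to C9 on the other. C9 is the ring carbon next to it, and it carries H9. In the product as drawn, the former H9 sits on C8, which now has four single bonds: to its methyl group, to nitrogen, to C9 and to the former H9. C9 is left with only two neighbours and is drawn with a negative formal charge, while the methyl-bearing carbon on the far side of nitrogen is drawn with a positive one. Reading forward, C9-H9 breaks and C8-H9 forms. The hydrogen hops between two neighbouring carbons, so the reacting atoms at the transition state make a ring of three: H9, C9 and C8.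

What does the hop do to the charges on these three atoms along the way?

Atom by atom, the IAO charge, at B3LYP-D3(BJ)/def2-SVP, in e at the reactant end of the path, then at the transition state, then at the product end: H9 0.13, 0.22, 0.16; C9 -0.22, -0.34, -0.29; C8 0.06, 0.04, -0.01.

Which of the three atoms changes its charge by the widest margin on the climb? In the calculation, among the named atoms C9 has become more negative by 0.12 e on the way to the transition state, more than any other. This is the carbon that gives up its hydrogen, the one drawn as the carbanion in the product. How does the charge on the whole trio at the top of the path compare with the two ends? Here taken together, the named atoms bear more charge, whatever its sign, at the transition state than at either end of the path. As for the timing, about half of the shift in charge on the named atoms is done by the transition state.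

Now the bonds. Two of them involve the hydrogen itself, and the third is the ring bond joining the two carbons it travels between. How far along is each one at the top?

In the order reactant end of the path, transition state, product end, the bonds that change have these Wiberg orders (IAO basis, at B3LYP-D3(BJ)/def2-SVP): C8-H9 0.00, 0.55, 0.90; C9-H9 0.96, 0.34, 0.02; C9-C8 1.54, 1.19, 1.07.

What is the motion that carries the molecule over the top, and which of the two bonds to hydrogen takes part in it more strongly? By the frequency analysis, the transition state has a single imaginary frequency of 937i cm-1; of the stretching of the two forming and breaking bonds in that mode C9-H9 makes up the largest share, 74%.

That leaves the height of the climb for moving a hydrogen from C9 onto the methyl-bearing carbon beside it. The calculation finds a 71.0 kcal/mol barrier in electronic energy above the minimum at the reactant end of the path at ωB97M-V/def2-TZVP//B3LYP-D3(BJ)/def2-SVP in the gas phase.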